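In `C[Si](C)(C)O[C:9](=[CH2:3])[CH2:4][N:5]=[N+:6]=[N-:2]>>C[Si](C)(C)O[C:9]([CH2:3][N:2]=[N+:6]=[N-:5])=[CH2:4]`, C9 carries a trimethylsilyloxy group and stands between two methylene carbons, C3 and C4. On the left, C4 bears the azide group through N5, and C3 is the doubly bonded end. On the right, C3 bears the azide group through N2, and C4 is the doubly bonded end. On both sides the trimethylsilyloxy group remains on C9. Read from left to right, N2-C3 forms and N5-C4 breaks. As drawn, from left to right, this step is a [3,3]-sigmatropic shift of an allylic azide (Winstein rearrangement). The molecules on the two sides of this step are the same, though atoms have changed places: the step is degenerate. The drawn structures also require that C4-C9 rises to a double bond and C9-C3 drops to a single bond.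

How long are the two reacting bonds at the saddle point, and where does that point lie between the two ends of the path? The optimised structure has lengths of 2.06 Å for N2-C3 and 2.06 Å for N5-C4 at the transition state. The ends of the path frame these values, with N5-C4 measuring 1.48 Å at the reactant end of the path and N2-C3 measuring 1.48 Å at the product end of the path. For what comes next, the charges are IAO charges and the bond orders are of Wiberg's kind, in the IAO basis, at B3LYP-D3(BJ)/def2-SVP. How far has each reacting bond come? N2-C3 has made 43% of its change in bond order at the transition state, and N5-C4 has made 57% of its change in bond order. The two forming and breaking bonds have made 50% of their change in bond order on average, and the saddle point is central. Beside these two bonds, the carbon chain has C4-C9 with a bond order of 1.39 at the transition state and C9-C3 with a bond order of 1.39. Within the azide group stand N6-N2 with a bond order of 1.88 and N5-N6 with a bond order of 1.88. Along the path the bonds change in one stage.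

What happens to the charges on the four atoms of the reacting bonds? The incoming nitrogen carries a charge of -0.19 e on N2 at the reactant end of the path, then a charge of -0.29 e on N2 at the transition state. Its carbon partner has a charge of -0.36 e on C3 at the reactant end of the path, then a charge of -0.22 e on C3 at the transition state. The departing nitrogen carries a charge of -0.30 e on N5 at the reactant end of the path, then a charge of -0.29 e on N5 at the transition state. The carbon it leaves has a charge of -0.15 e on C4 at the reactant end of the path, then a charge of -0.22 e on C4 at the transition state.

How high is the passage, and where does the step end? For the energetics, energies are given in electronic energy at ωB97M-V/def2-TZVP//B3LYP-D3(BJ)/def2-SVP in the gas phase and a barrier is counted from the reactant at its lowest located minimum, unless something else is named. The calculation gives a barrier of 29.6 kcal/mol at ωB97M-V/def2-TZVP//B3LYP-D3(BJ)/def2-SVP in the gas phase, in electronic energy, above the reactant at its lowest located minimum. The step closes with a reaction energy of 0.0 kcal/mol at ωB97M-V/def2-TZVP//B3LYP-D3(BJ)/def2-SVP in the gas phase, in electronic energy, between the reactant and the product, each at its lowest located minimum.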